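How high is the barrier for this step, and how much does the number depend on the level of theory I choose?

Look at the step as drawn: `C[C:7](C1CCC1)=[CH2:4].C[C:5](=[O:9])[O:8][OH:3]>>C[C@:7]1(C2CCC2)[CH2:4][O:3]1.C[C:5]([OH:9])=[O:8]`. On the alkene, C7 carries a methyl group and a cyclobutyl ring, a four-membered ring of carbons, while C4 is a bare methylene end. On the other molecule, O3 carries H3 and is bonded to O8. O8 sits on C5, which also carries a methyl group and the carbonyl oxygen O9.

Now read across the arrow. C4-O3 and C7-O3 form, so O3 closes a three-membered ring with C4 and C7. O3-O8 and O3-H3 break, and H3-O9 forms. C4-C7 drops to a single bond. On the acid side, O8-C5 rises to a double bond and C5-O9 drops to a single bond.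

As drawn, from left to right, this step is an epoxidation of an alkene by a peracid (the Prilezhaev reaction).

The saddle point and the minima on both sides were optimised at B3LYP-D3(BJ)/def2-SVP, and each other level here is a single point on those geometries. So there are three things to ask. How high is the barrier at each level? What is the reaction energy at each? And how far does each barrier stand from the one at the geometry's own level?

Let us fix the convention: unless something else is named, barriers are counted from the separated molecules and given in electronic energy, in the gas phase, at B3LYP-D3(BJ)/def2-SVP. For this saddle point the calculation gives a barrier of 7.5 kcal/mol at B3LYP-D3(BJ)/def2-SVP in the gas phase, in electronic energy, above the separated molecules.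

Now take the single points, one at a time. The first yields a barrier of 12.2 kcal/mol at B3LYP/6-31G(d)//B3LYP-D3(BJ)/def2-SVP in the gas phase, in electronic energy, above the separated molecules. With the dispersion term included on that basis set, the second yields a barrier of 6.0 kcal/mol at B3LYP-D3(BJ)/6-31G(d)//B3LYP-D3(BJ)/def2-SVP in the gas phase, in electronic energy, above the separated molecules. The third brings a barrier of 14.0 kcal/mol at PBE0-D3(BJ)/def2-TZVP//B3LYP-D3(BJ)/def2-SVP in the gas phase, in electronic energy, above the separated molecules. The fourth brings a barrier of 19.5 kcal/mol at ωB97X-D/def2-TZVP//B3LYP-D3(BJ)/def2-SVP in the gas phase, in electronic energy, above the separated molecules.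

Next, the reaction energy, from the molecules on the left of the arrow to those on the right. The geometry's own level assigns the step a -50.5 kcal/mol reaction energy at B3LYP-D3(BJ)/def2-SVP in the gas phase, in electronic energy, between the separate, relaxed molecules of the two sides. The first single point yields a -48.4 kcal/mol reaction energy at B3LYP/6-31G(d)//B3LYP-D3(BJ)/def2-SVP in the gas phase, in electronic energy, between the separate, relaxed molecules of the two sides. The second yields a -48.6 kcal/mol reaction energy at B3LYP-D3(BJ)/6-31G(d)//B3LYP-D3(BJ)/def2-SVP in the gas phase, in electronic energy, between the separate, relaxed molecules of the two sides. The third brings a -52.3 kcal/mol reaction energy at PBE0-D3(BJ)/def2-TZVP//B3LYP-D3(BJ)/def2-SVP in the gas phase, in electronic energy, between the separate, relaxed molecules of the two sides. The fourth brings a -52.8 kcal/mol reaction energy at ωB97X-D/def2-TZVP//B3LYP-D3(BJ)/def2-SVP in the gas phase, in electronic energy, between the separate, relaxed molecules of the two sides.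

That leaves your second question, taken in the same order of levels.

From B3LYP-D3(BJ)/def2-SVP to B3LYP/6-31G(d)//B3LYP-D3(BJ)/def2-SVP the barrier, counted from the separated molecules, rises by 4.7 kcal/mol; both barriers are in electronic energy in the gas phase.

For the second single point, from B3LYP-D3(BJ)/def2-SVP to B3LYP-D3(BJ)/6-31G(d)//B3LYP-D3(BJ)/def2-SVP the barrier, counted from the separated molecules, falls by 1.5 kcal/mol; both barriers are in electronic energy in the gas phase.

For the third, from B3LYP-D3(BJ)/def2-SVP to PBE0-D3(BJ)/def2-TZVP//B3LYP-D3(BJ)/def2-SVP the barrier, counted from the separated molecules, rises by 6.5 kcal/mol; both barriers are in electronic energy in the gas phase.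

And for the fourth, from B3LYP-D3(BJ)/def2-SVP to ωB97X-D/def2-TZVP//B3LYP-D3(BJ)/def2-SVP the barrier, counted from the separated molecules, rises by 12.0 kcal/mol; both barriers are in electronic energy in the gas phase.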